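The forecaster saw the structures and the list of bonds that change. It saw no number of the calculation. The step as drawn is `N/[N:1]=[C:8](\N)C[NH:5][O:7][CH3:9]>>N[NH:1][C:8]1(N)C[NH:5]1.[O:7]=[CH2:9]`.

What does the drawing say? On the left stands one open chain. N1 carries an amino group and is doubly bonded to C8, and C8 carries a second amino group and a methylene group. That methylene group leads to N5, N5 is joined to O7, and O7 ends in the methyl carbon C9, which holds H9. On the right the chain has come apart into two molecules. One holds a three-membered ring of C8, the methylene carbon and N5, and the other is formaldehyde, made of O7 and C9.

Which bonds have to change? N5-C8 forms and N1-H9 forms, while C9-H9 breaks and N5-O7 breaks. C8-N1 drops to a single bond and C9-O7 rises to a double bond. The reacting atoms N1, C8, N5, O7, C9 and H9 form a ring of six atoms at the transition state.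

What height would a reader of these drawings put on the climb? The forecaster reasoned that closing a three-membered ring would cost energy. It reasoned that moving H9 from carbon to nitrogen across six atoms would be demanding too, since the chain would have to bring C9 near N1 while N5 reached C8. On the other side, it thought that the weak N5-O7 bond should ease the climb, and it thought that formaldehyde should help as a stable departing fragment. The forecaster concluded with a single figure from these opposing arguments.

What would the saddle point look like? The forecaster expected N5-C8 to be still long there, and it expected N5-O7 to be stretched from its normal length. It reasoned that forming and breaking would both have got some way and that neither would be complete. It concluded that the transition state would be central.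

How long is the closing bond? The calculation pairs an N5-C8 distance of 1.49 Å at the product end of the path with an N5-C8 distance of 2.45 Å at the transition state. The forecast of 1.90 Å for N5-C8 is 0.55 Å shorter than the calculated value.

What of the bond between N5 and O7? The optimised structures have an N5-O7 distance of 1.41 Å at the reactant end of the path and an N5-O7 distance of 1.90 Å at the transition state. The forecast of 1.80 Å for N5-O7 is 0.10 Å shorter than the calculated value and counts as a hit.

Where is the moving hydrogen? On the carbon side there stand a C9-H9 distance of 1.11 Å at the reactant end of the path and a C9-H9 distance of 1.54 Å at the transition state. On the nitrogen side there stand an N1-H9 distance of 1.21 Å and an N1-H9 distance of 1.02 Å at the product end of the path.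

How far has each bond come at the saddle point? For what comes next, the bond orders are of Wiberg's kind, in the IAO basis and the charges are IAO charges. The saddle point shows an N5-C8 bond order of 0.06 at the transition state and an N5-O7 bond order of 0.56. N5-C8 stands at 4% of its change in bond order. N5-O7 stands at 44% of its change in bond order. The two bonds to H9 show an N1-H9 bond order of 0.54 and a C9-H9 bond order of 0.32. N1-H9 stands at 60% of its change in bond order, and C9-H9 stands at 66% of its change in bond order. The two bonds that change in order show a C8-N1 bond order of 1.48 and a C9-O7 bond order of 1.35. Turning to charge, the computed structures have N5 with a charge of -0.22 e at the reactant end of the path and N5 with a charge of -0.41 e at the transition state. Over the whole array, the four forming and breaking bonds have made 44% of their change in bond order on average, and the step has a synchronicity of 0.70 at the transition state. The blind forecast that the transition state would be central holds: the transition state is central.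

How high is the climb? Unless something else is named, an energy here is an electronic energy at B3LYP-D3(BJ)/def2-SVP in the gas phase, and a barrier is counted from the minimum at the reactant end of the path. The step comes with a reaction energy of 4.6 kcal/mol in electronic energy between the minima at the two ends of the path at B3LYP-D3(BJ)/def2-SVP in the gas phase. The calculation gives a 71.0 kcal/mol barrier in electronic energy above the minimum at the reactant end of the path at M06-2X/def2-TZVP//B3LYP-D3(BJ)/def2-SVP in the gas phase. Beside it stands a 68.8 kcal/mol barrier in electronic energy above the minimum at the reactant end of the path at ωB97M-V/def2-TZVP//B3LYP-D3(BJ)/def2-SVP in the gas phase. Next comes a 59.3 kcal/mol barrier in electronic energy above the minimum at the reactant end of the path at B3LYP-D3(BJ)/def2-SVP in the gas phase. The blind forecast of 38.0 kcal/mol for the barrier in electronic energy above the minimum at the reactant end of the path at B3LYP-D3(BJ)/def2-SVP in the gas phase lies 21.3 kcal/mol under the calculated value.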